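Notes to self: one change in an azomethine ylide cycloaddition. As drawn: `C=C/[CH:2]=[N+:3](\C)[CH2-:5].CO[C:9]#[C:4]C>>C=C[C@H:2]1[N:3](C)[CH2:5][C:4](C)=[C:9]1OC`. The ylide `C=C/[CH:2]=[N+:3](/[CH2-:5])C` has a vinyl group on C2, the carbon double-bonded to N3. N3 carries a methyl group and links on to C5, a methylene end with the formal negative charge. The alkyne `C[C:4]#[C:9]OC` has a methoxy group on C9 and a methyl group on C4. C2-C9 forms and C5-C4 forms, and a ring of five atoms closes through C2, N3, C5, C4 and C9. Now the same reaction with one swap: `C/[N+:3]([CH2-:5])=[CH:2]\C.CO[C:9]#[C:4]C>>CO[C:9]1=[C:4](C)[CH2:5][N:3](C)[C@H:2]1C`, where `[CH2-:5]/[N+:3](C)=[CH:2]/C` has a methyl group on C2. The varied group sits directly on an atom that gains a bond.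

From the structures one would expect the vinyl group to extend the pi system of the ylide through conjugation with C2. The forecaster reasoned that this conjugation would stabilise the reactant ylide more than the transition state, and that C2 would lose part of it on the way there. The forecaster concluded that the methyl member would have the lower barrier. The forecaster judged that one vinyl group on an already reactive ylide should shift the barrier only in a limited way.

Read every energy as electronic energy at ωB97M-V/def2-TZVP on geometries from B3LYP-D3(BJ)/def2-SVP in the gas phase unless the sentence names something else, and every barrier as measured from the separated molecules. On the order of the two members, the blind forecast that the methyl member would have the lower barrier holds: the barrier in electronic energy above the separated molecules at ωB97M-V/def2-TZVP//B3LYP-D3(BJ)/def2-SVP in the gas phase for the vinyl member, 2.6 kcal/mol, is higher than that for the methyl member, -0.6 kcal/mol. The barrier in electronic energy above the separated molecules at ωB97M-V/def2-TZVP//B3LYP-D3(BJ)/def2-SVP in the gas phase of the methyl member lies 3.2 kcal/mol below that of the vinyl member. On the size of that gap, the blind forecast of 2.0 kcal/mol for the gap by which the methyl member would lie below the other, both barriers taken in electronic energy above the separated molecules at ωB97M-V/def2-TZVP//B3LYP-D3(BJ)/def2-SVP in the gas phase, came out 1.2 kcal/mol too small, which counts as a hit.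

Each member's transition state next. Bond orders are Wiberg bond orders in the IAO basis, at B3LYP-D3(BJ)/def2-SVP. Where on the path do they sit? The transition state is early in both members. The changed group stands on C2. The next bond to ask about is C2-C9, along with the mean of both forming bonds. In the calculation, the two members are about the same in the mean share of their change in bond order that the two forming bonds have made, the share of its change in bond order that C2-C9 has made and the synchronicity, all at the transition state. Then C5-C4, at the other end of the ylide. C5 sits two bonds from C2, across N3. The share of its change in bond order that C5-C4 has made at the transition state of the methyl member, 13%, is smaller than that at the transition state of the vinyl member, 19%. For the vinyl member on its own, C5-C4 and C2-C9 are about equally far along at the transition state of the vinyl member.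

The step ends in the rings `C=C[C@@H]1C(OC)=C(C)CN1C` and `COC1=C(C)CN(C)[C@H]1C`. For these two, the reaction energy in electronic energy between the separate, relaxed molecules of the two sides at ωB97M-V/def2-TZVP//B3LYP-D3(BJ)/def2-SVP in the gas phase for the vinyl member, -90.4 kcal/mol, is higher than that for the methyl member, -98.5 kcal/mol. For the second pair of barriers, the barrier in electronic energy above the separated molecules at B3LYP-D3(BJ)/def2-SVP in the gas phase for the vinyl member, 1.2 kcal/mol, is higher than that for the methyl member, -2.5 kcal/mol.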